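In `CC[C:2]1=[C:6](Cl)[CH2:3][C:5](=[O:9])[CH2:8]1>>CC[C:2]([C:6](Cl)=[CH2:3])=[CH2:8].[C-:5]#[O+:9]`, two bonds have to break, C3-C5 and C8-C5, and all other changes lie between atoms already joined. The step drawn here, read from left to right, is a cheletropic loss of carbon monoxide from a cyclic ketone to a diene. The reactant is a five-membered ring of C2, C6, C3, C5 and C8. C5 is the carbonyl carbon, double-bonded to O9, and its ring neighbours C3 and C8 are methylene carbons. C2 and C6 share the ring's double bond; C6 bears the chlorine and C2 the ethyl group. C5 and O9 leave as carbon monoxide, and C5-O9 rises to a triple bond. In the open-chain diene, C3 and C8 are the methylene ends: C3-C6 rises to a double bond, C2-C8 rises to a double bond, and C6-C2 drops to a single bond. One level serves throughout, B3LYP-D3(BJ)/def2-SVP, and the energies are electronic; barriers are heights above the reactant at its lowest located minimum; the structures are the gas-phase ones throughout, and a solvent model is laid on them in single-point calculations. This step's barrier is 57.4 kcal/mol in a conductor-like polarizable continuum model of acetonitrile and 59.5 kcal/mol in the SMD (solvation model based on density) continuum model of acetonitrile; the shift with the change of model is +2.1 kcal/mol. In the class as counted, 453 steps, the shift of the barrier has +1.3 kcal/mol as its median and +1.0 kcal/mol to +2.1 kcal/mol as the span of eight in ten; this step, itself counted, lies at the upper edge of that span. Where a further step of this class comes in, add 1.3 kcal/mol to the value in the conductor-like model of acetonitrile, and the result estimates that step's barrier in the SMD model of acetonitrile, the margin being 0.8 kcal/mol, the farthest that the span runs from its median; the margin is as wide as the shift scatters in the class and says nothing of a model's accuracy; at 0.8 kcal/mol the margin is over half of the median's 1.3 kcal/mol: the rule says which way the barrier shifts rather than how far. With this step's own numbers the rule reads 57.4 kcal/mol plus 1.3 kcal/mol, or 58.7 kcal/mol; computed in the SMD model of acetonitrile, the barrier is 59.5 kcal/mol, and that leaves 0.8 kcal/mol, inside the margin; had nothing been added, 2.1 kcal/mol would lie between the two.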